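`CC(=O)[C:9]#[N+:1][S-:4].CC/[CH:7]=[CH:2]/C=O`

Two bonds have to be made here, C9-C2 and S4-C7, and no bond breaks. On the drawing, C2-C7 drops to a single bond, and C9-N1 is drawn triple on the left and double on the right. The reaction as drawn: `CC(=O)[C:9]#[N+:1][S-:4].CC/[CH:7]=[CH:2]/C=O>>CC[C@H:7]1[S:4][N:1]=[C:9](C(C)=O)[C@@H:2]1C=O`. As drawn, from left to right, this step is a 1,3-dipolar cycloaddition of a nitrile sulfide to an alkene.

Left side. The nitrile sulfide is a chain of three atoms, C9, N1 and S4, with N1 in the middle. N1 carries the positive formal charge and S4 the negative one. C9 also bears the acetyl group. In the alkene, C7 and C2 are joined by the double bond; C7 bears the ethyl group, C2 bears the aldehyde group, and each has one hydrogen.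

Now match the ends. The new bonds join C9 to C2 and S4 to C7, so the carbon with the acetyl group ends up next to the carbon with the aldehyde group, and the carbon with the ethyl group ends up on sulfur. The ring on the right has five members: one sulfur, one nitrogen and three carbons. Walking round it from S4 gives N1, C9, C2, C7 and back to S4. S4 has one neighbour on the left and two on the right, N1 and C7. On the right, N1 and S4 carry no formal charge, and C2 and C7 are stereocentres as drawn. Both carbonyl groups are drawn alike on the two sides.

Conventions now. For what follows, barriers are counted from the complex of the two partners; unless something else is named they are given in electronic energy, in the gas phase, at B3LYP-D3(BJ)/def2-SVP. Also, bond orders are Wiberg bond orders in the IAO basis.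

Where does the transition state lie? The transition state comes at 44% of the stretch of the path in which the bonds change. Judged by how far the bond changes have come, the transition state is early. The path runs in one stage.

What do C9-C2 and S4-C7 look like there? At 44% of the stretch of the path in which the bonds change the electronic energy at B3LYP-D3(BJ)/def2-SVP in the gas phase is 10.5 kcal/mol above the complex of the two partners, with C9-C2 at 2.27 Å (bond order 0.27), S4-C7 at 2.59 Å (0.33).

How high is the barrier? The calculation gives a barrier in electronic energy above the complex of the two partners at B3LYP-D3(BJ)/def2-SVP in the gas phase that comes to 10.5 kcal/mol. Beside it stands a barrier in electronic energy above the complex of the two partners at ωB97M-V/def2-TZVP//B3LYP-D3(BJ)/def2-SVP in the gas phase that comes to 12.5 kcal/mol.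

Then, looking at C9-C2 and S4-C7 once more, at 77% of the stretch of the path in which the bonds change the electronic energy at B3LYP-D3(BJ)/def2-SVP in the gas phase is 3.2 kcal/mol below the complex of the two partners, with C9-C2 at 1.81 Å (bond order 0.75), S4-C7 at 2.30 Å (0.72). At 77% of that stretch the path is not yet at its end: the energy there lies 24.5 kcal/mol above the minimum at the product end of the path. The step has a -27.7 kcal/mol reaction energy in electronic energy between the minima at the two ends of the path at B3LYP-D3(BJ)/def2-SVP in the gas phase. For steps of this kind the more reliable ωB97M-V/def2-TZVP puts the reaction energy about 10 kcal/mol lower than B3LYP-D3(BJ)/def2-SVP does, which would make it about -38 kcal/mol for this step.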